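Start with what is drawn. The diene `[CH2:5]=[CH:3][CH:4]=[CH2:2]` carries nothing but hydrogens on its four carbons, with C5 and C2 as its methylene ends. The partner `[CH2:1]=[C:8](C)C(C)=O` has a plain methylene at C1, while C8 bears both a methyl group and an acetyl group. Two bonds form, C5-C1 and C2-C8, and the reacting atoms make a ring of six atoms at the transition state, in the exo shape, with the acetyl carbonyl group s-cis to the C1-C8 double bond. C3-C4 rises to a double bond, while C3-C5, C2-C4 and C1-C8 drop to single bonds, and C8 ends with four carbon neighbours in `CC(=O)[C@]1(C)CC=CCC1`.

The forecaster reasoned that the acetyl group would pull electron density out of the alkene and speed the addition beyond that of a bare alkene. It reasoned that the two substituents on C8 would push the barrier above that of a singly substituted enone. For the reaction energy, the forecaster argued that trading two pi bonds for two sigma bonds should release a great deal of energy. It thought that the quaternary carbon and the lost conjugation of the carbonyl group would take some of that release back.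

Now the numbers, with one convention: energies are given in electronic energy at ωB97M-V/def2-TZVP//B3LYP-D3(BJ)/def2-SVP in the gas phase, unless something else is named, and a barrier is counted from the separated molecules. For this saddle point the calculation gives a 19.5 kcal/mol barrier in electronic energy above the separated molecules at ωB97M-V/def2-TZVP//B3LYP-D3(BJ)/def2-SVP in the gas phase. On the height of the climb, the blind forecast of 22.5 kcal/mol for the barrier in electronic energy above the separated molecules at ωB97M-V/def2-TZVP//B3LYP-D3(BJ)/def2-SVP in the gas phase came out 3.0 kcal/mol too high. The product side shows a reaction energy in electronic energy between the separate, relaxed molecules of the two sides at ωB97M-V/def2-TZVP//B3LYP-D3(BJ)/def2-SVP in the gas phase that comes to -44.3 kcal/mol. The blind forecast of -37.0 kcal/mol for the reaction energy in electronic energy between the separate, relaxed molecules of the two sides at ωB97M-V/def2-TZVP//B3LYP-D3(BJ)/def2-SVP in the gas phase came out 7.3 kcal/mol too high.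

The same saddle point can be quoted in other kinds of energy. With vibrations in their ground state one finds a 21.5 kcal/mol barrier in electronic energy with zero-point energy above the separated molecules at ωB97M-V/def2-TZVP//B3LYP-D3(BJ)/def2-SVP in the gas phase. Next comes a 20.6 kcal/mol barrier in enthalpy above the separated molecules at ωB97M-V/def2-TZVP//B3LYP-D3(BJ)/def2-SVP in the gas phase. The free energy reading is a 34.2 kcal/mol barrier in free energy (harmonic, 1 atm) above the separated molecules at ωB97M-V/def2-TZVP//B3LYP-D3(BJ)/def2-SVP in the gas phase. Treating the soft vibrations differently yields a 34.5 kcal/mol barrier in free energy (low modes after Grimme, 1 atm) above the separated molecules at ωB97M-V/def2-TZVP//B3LYP-D3(BJ)/def2-SVP in the gas phase. The standard state of a free energy for dissolved species is a fixed concentration of one mole per litre for each species, in place of a fixed gas pressure. Quoted that way, the result is a 32.3 kcal/mol barrier in free energy (harmonic, 1 M) above the separated molecules at ωB97M-V/def2-TZVP//B3LYP-D3(BJ)/def2-SVP in the gas phase.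

Finally, the geometries stay fixed and the level changes: the barrier in electronic energy above the separated molecules in the gas phase, always with the saddle point and the minima on both sides as optimised at B3LYP-D3(BJ)/def2-SVP, comes to 12.6 kcal/mol at B3LYP-D3(BJ)/def2-SVP, 22.0 kcal/mol at B3LYP/6-31G(d), 18.4 kcal/mol at M06-2X/def2-TZVP, 19.8 kcal/mol at ωB97X-D/def2-TZVP and 19.5 kcal/mol at ωB97M-V/def2-TZVP.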